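How high is the barrier in this molecule? The drawing gives `c1c2[CH2:3][N:2]([C:4](=[O:1])[CH2:6]O)[CH2:5]COc2c(OC)cc1-c1cc(Cl)c(cc1)OC`. A benzene ring is fused to a seven-membered ring that holds N2 and an ether oxygen, and a second benzene ring, bearing chlorine and a methoxy group, hangs from the first. N2 carries a hydroxyacetyl group, with carbonyl carbon C4, carbonyl oxygen O1 and hydroxymethyl carbon C6. Its ring neighbours are C3, the benzylic carbon, and C5. Read from the drawing, the moving part is C4-N2. The motion is a turn around the carbon-nitrogen bond of a tertiary amide. In the starting form C5 stands on the side of O1, and in the final form C3 does. OrbMol v2 (a neural network potential) provided energies and geometries.

The forecast began from C4-N2, taken to hold partial double-bond character, and pictured a saddle point with the two planes roughly perpendicular, N2 clearly pyramidal and the axis stretched toward a single bond. A plain dialkyl amide in the gas phase served as the reference. The electron-withdrawing hydroxymethyl group at C6 was credited with slightly strengthening the amide link on its own. Its hydroxyl, however, was thought able to reach the freed lone pair on N2 at the saddle point, although losing its contact with O1 was expected to cancel part of that gain. The seven-membered ring, tying C3 and C5 back, was seen as straining the angle at N2 and helping it pyramidalise, and crowding between C6 and C3 was taken to destabilise the start a little. The forecaster therefore settled on a barrier somewhat below that of a simple amide, with the axis well stretched at the transition state.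

The scale is gas-phase electronic energy, from the first minimum. The calculation locates a saddle point 18.1 kcal/mol above the start. The path started from a single initial conformer. End minus start comes to 0.8 kcal/mol, and the two count as level. For the barrier the guess stood at 15.5 kcal/mol, 2.6 kcal/mol too low. C4-N2 is 1.36 Å in the starting form, 1.43 Å at the top of the barrier and 1.35 Å in the final form. The guess of 1.45 Å for the axis at the transition state turned out 0.02 Å too long. The dihedral angle O1-C4-N2-C5 moves from about 5° in the starting form to 62° at the top of the barrier and to about -170° in the final form, and the torsion O1-C4-N2-C3 moves from about 170° in the starting form to -62° at the top of the barrier and to about -5° in the final form. At the top of the barrier both groups on N2 lean toward O1, one on each face of the carbonyl plane. The total of the bond angles around N2 moves from 358° through about 330° at the top of the barrier to 359°. Just one of the two paths over the top was calculated. C4-C6 moves from 1.52 Å in the starting form to 1.50 Å at the top of the barrier and to 1.53 Å in the final form, and C4-O1 comes to 1.21 Å at the top of the barrier, against 1.22 Å in the starting form and 1.22 Å in the final form. The potential was fitted to ωB97M-V in def2-TZVPD.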